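`CCC(=O)/[CH:5]=[CH:9]/[CH:2]=[CH:1]\[CH:4]=[CH2:3]`

A propanoyl group sits on C5, one terminus of the reacting chain, and the other terminus, C3, is a bare methylene end: `CCC(=O)/[CH:5]=[CH:9]/[CH:2]=[CH:1]\[CH:4]=[CH2:3]>>CCC(=O)[C@@H:5]1[CH2:3][CH:4]=[CH:1][CH:2]=[CH:9]1`. The step drawn here, read from left to right, is a 6 pi electrocyclic ring closure. The reactant is an open-chain ketone whose carbonyl carbon carries an ethyl group on one side and the six-carbon chain C5, C9, C2, C1, C4, C3 on the other. Along that chain three carbon-carbon double bonds alternate with two single bonds: C9-C5, C1-C2 and C3-C4 are double, and C2-C9 and C4-C1 are single. The carbonyl group is conjugated with this triene, and its carbon lies outside the chain. C9, C2, C1 and C4 each bear one hydrogen and no other substituent; C5 bears one hydrogen and the propanoyl group; C3 bears two hydrogens. As drawn, the C1-C2 double bond is cis, with C9 and C4 on the same side, whereas the C9-C5 double bond is trans, with the propanoyl group and C2 on opposite sides. One bond forms, C3-C5, between the two chain ends. C3-C4 drops to a single bond, and so do C1-C2 and C9-C5. C4-C1 rises to a double bond, and so does C2-C9. The product holds a six-membered carbon ring closed by the new bond, with C4-C1 and C2-C9 as its conjugated pair of double bonds. C3 is now a ring methylene group, and C5 is a saturated ring carbon bearing the propanoyl group and one hydrogen, a stereocentre drawn as a single enantiomer. Both barriers are electronic energies in the gas phase, counted from the reactant at its lowest located minimum, on geometries from B3LYP-D3(BJ)/def2-SVP. From B3LYP/def2-SVP to B3LYP-D3(BJ)/def2-SVP this step's barrier goes from 31.8 kcal/mol to 28.6 kcal/mol: by -3.2 kcal/mol. Eight of ten of the 171 steps of its class computed alike show a move between -3.3 kcal/mol and -1.0 kcal/mol, with a median of -1.5 kcal/mol: this step lies inside that span. Add the class's median to a barrier at B3LYP/def2-SVP: in eight of ten or more of these steps the sum lay within 1.8 kcal/mol of the barrier at B3LYP-D3(BJ)/def2-SVP; on a next step of the class allow for as much. Held against this step: the sum, 30.3 kcal/mol, lies 1.7 kcal/mol from the barrier at B3LYP-D3(BJ)/def2-SVP, 28.6 kcal/mol: inside the allowance.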